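What exactly changes, atom by atom, when this amine borane meets this imine, and how high is the barrier of that step?

Let us read the drawing slowly, group by group: `Fc1ccccc1[NH2+:7][BH3-:1].C/[CH:4]=[N:3]/C>>Fc1ccccc1[NH:7][BH2:1].C[CH2:4][NH:3]C`. The step drawn here, read from left to right, is a transfer of two hydrogens from an amine borane to an imine.

The left-hand molecule is `Fc1ccccc1[NH2+:7][BH3-:1]`. Its nitrogen, N7, carries a benzene ring, B1, H7 and one further hydrogen, and the drawing gives it a formal positive charge. B1 carries N7 and three hydrogens, H1 among them, and the drawing gives it a formal negative charge. The benzene ring has six carbons, and fluorine stands on the ring carbon next to the one that bears N7.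

The partner is `C/[CH:4]=[N:3]/C`, with a double bond between C4 and N3. C4 carries a methyl group and one hydrogen, and N3 carries a methyl group.

The reacting atoms are therefore six: N7, B1, H1 and H7 on one side, C4 and N3 on the other. H7 stands on N7 and H1 stands on B1, so the two hydrogens that react sit on neighbouring atoms.

Two bonds break: H7-N7 and B1-H1. Two bonds form: H7-N3 and H1-C4. C4-N3 drops to a single bond. B1-N7 is drawn as a single bond on both sides of the arrow.

New in `C[CH2:4][NH:3]C` are the two hydrogens: C4 now bears the former H1 beside its own hydrogen and its methyl group, and N3 now bears the former H7, so the imine has become an amine. In `Fc1ccccc1[NH:7][BH2:1]`, N7 bears the ring and one hydrogen, B1 bears two hydrogens, and the drawing puts a formal charge on neither atom.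

Gas phase, electronic energies, barriers from the complex of the two partners; the geometries come from B3LYP-D3(BJ)/def2-SVP. The two molecules first bind to a complex that lies 16.5 kcal/mol below them at B3LYP-D3(BJ)/def2-SVP; from the separated molecules the saddle point stands at 0.7 kcal/mol: the barriers here count from the complex, where the climb starts. The depth of the complex is no sharp number here: in a double-zeta basis close partners borrow each other's basis functions, and that lowers both the complex and the transition state by a few kcal/mol against the separated molecules. This step's barrier is 17.2 kcal/mol at B3LYP-D3(BJ)/def2-SVP and 19.6 kcal/mol at ωB97M-V/def2-TZVP: it moves by +2.4 kcal/mol. For that change the class's median is +3.9 kcal/mol over 55 steps computed alike; eight of ten lie between +2.9 kcal/mol and +5.0 kcal/mol; this step lies under the lower end of that span. Add the class's median to a barrier at B3LYP-D3(BJ)/def2-SVP: in eight of ten or more of these steps the sum lay within 1.1 kcal/mol of the barrier at ωB97M-V/def2-TZVP; on a next step of the class allow for as much. On this step itself 17.2 kcal/mol with the median added gives 21.1 kcal/mol, 1.5 kcal/mol from the 19.6 kcal/mol at ωB97M-V/def2-TZVP: outside that allowance; without the median added the miss is 2.4 kcal/mol; this step is itself among the 55 steps counted.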